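Student: When `C/[C:6](=[S+:5]\[O-:8])C1OCCO1` meets `[CH2:9]=[CH:2]C(F)(F)F`, which rings can close, and how high is each barrier?

Tutor: Start with what all four paths share. Each begins from these same two molecules. Each joins C6 and O8 of `C/[C:6](=[S+:5]\[O-:8])C1OCCO1` to C2 and C9 of `[CH2:9]=[CH:2]C(F)(F)F`, and each closes a five-membered ring made of C6, S5, O8, C2 and C9. Look at the atoms as drawn: S5 bears a formal positive charge and O8 a formal negative one, C6 carries a methyl group and a ring with two oxygens, C2 carries the trifluoromethyl group, and C9 carries two hydrogens. In every case C6-S5 drops to a single bond and C2-C9 drops to a single bond.

The fork lies in which carbon goes where. On one pair of paths C6-C9 and O8-C2 form, and the substituted carbon ends up bound to oxygen: `C/[C:6](C1OCCO1)=[S+:5]\[O-:8].FC(F)(F)[CH:2]=[CH2:9]>>C[C@@:6]1(C2OCCO2)[S:5][O:8][C@H:2](C(F)(F)F)[CH2:9]1`. On the other pair C6-C2 and O8-C9 form, and the substituted carbon ends up bound to carbon: `C/[C:6](C1OCCO1)=[S+:5]\[O-:8].FC(F)(F)[CH:2]=[CH2:9]>>C[C@@:6]1(C2OCCO2)[S:5][O:8][CH2:9][C@@H:2]1C(F)(F)F`. Each pair then divides by name into an endo path and an exo path. At oxygen the endo path leads to `C[C@]1(C2OCCO2)C[C@@H](C(F)(F)F)OS1` and the exo path to `C[C@@]1(C2OCCO2)C[C@@H](C(F)(F)F)OS1`. At carbon the endo path leads to `C[C@@]1(C2OCCO2)SOC[C@@H]1C(F)(F)F` and the exo path to `C[C@]1(C2OCCO2)SOC[C@@H]1C(F)(F)F`. On all four, the reacting atoms form a ring of five atoms at the transition state.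

That leaves some open questions. How far has each of the two new bonds come at each transition state? How high is each barrier? Does any one of the four paths stand clear of the others?

Take the bonds now, path by path. Bond orders are Wiberg bond orders in the IAO basis, at B3LYP-D3(BJ)/def2-SVP. Begin with the endo path at oxygen, where C6-C9 and O8-C2 are the new bonds. Here C6-C9 has covered 41% of the way to its product bond order at the transition state of the endo substituted carbon at oxygen path, and O8-C2 has covered 30% of the way to its product bond order. On average the two forming bonds stand at 36% of their change in bond order. Beside this stands a synchronicity of 0.85 at the transition state of the endo substituted carbon at oxygen path.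

Its exo partner makes the same two bonds. In the calculation, C6-C9 has covered 40% of the way to its product bond order at the transition state of the exo substituted carbon at oxygen path, and O8-C2 has covered 31% of the way to its product bond order. On average the two forming bonds stand at 36% of their change in bond order. This path shows a synchronicity of 0.87 at the transition state of the exo substituted carbon at oxygen path.

Now turn the second molecule round, to the endo path at carbon, with C6-C2 and O8-C9 as the new bonds. The optimised structure has these values: C6-C2 has covered 37% of the way to its product bond order at the transition state of the endo substituted carbon at carbon path, and O8-C9 has covered 41% of the way to its product bond order. On average the two forming bonds stand at 39% of their change in bond order. How do the two bonds stand to each other? O8-C9 and C6-C2 are about equally far along at the transition state of the endo substituted carbon at carbon path. This path shows a synchronicity of 0.94 at the transition state of the endo substituted carbon at carbon path.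

Its exo partner remains. There C6-C2 has covered 35% of the way to its product bond order at the transition state of the exo substituted carbon at carbon path, and O8-C9 has covered 41% of the way to its product bond order. On average the two forming bonds stand at 38% of their change in bond order. Beside this stands a synchronicity of 0.92 at the transition state of the exo substituted carbon at carbon path.

Where on the way do these four saddle points lie? The transition state is early in all four paths.

Next come the energies. From here on, energies are given in electronic energy at ωB97M-V/def2-TZVP//B3LYP-D3(BJ)/def2-SVP in the gas phase, unless something else is named, and a barrier is counted from the separated molecules. In the calculation, in rising order of the barrier in electronic energy above the separated molecules at ωB97M-V/def2-TZVP//B3LYP-D3(BJ)/def2-SVP in the gas phase: the endo substituted carbon at carbon path, 22.7 kcal/mol, and the endo substituted carbon at oxygen path, 23.0 kcal/mol, and the exo substituted carbon at oxygen path, 23.3 kcal/mol, about the same; the exo substituted carbon at carbon path, 24.8 kcal/mol.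

Set the two endo paths side by side: the barrier in electronic energy above the separated molecules at ωB97M-V/def2-TZVP//B3LYP-D3(BJ)/def2-SVP in the gas phase of the endo substituted carbon at oxygen path and that of the endo substituted carbon at carbon path lie 0.3 kcal/mol apart, which counts as about the same. The endo substituted carbon at carbon path and the endo substituted carbon at oxygen path lie too close to name a winner.

Now place the exo path at oxygen beside the endo path at carbon: the barrier in electronic energy above the separated molecules at ωB97M-V/def2-TZVP//B3LYP-D3(BJ)/def2-SVP in the gas phase of the endo substituted carbon at carbon path and that of the exo substituted carbon at oxygen path lie 0.6 kcal/mol apart, which counts as about the same. For the endo and exo paths at carbon, the barrier in electronic energy above the separated molecules at ωB97M-V/def2-TZVP//B3LYP-D3(BJ)/def2-SVP in the gas phase of the exo substituted carbon at carbon path lies 2.1 kcal/mol above that of the endo substituted carbon at carbon path. Across the four paths there stands a range of 2.1 kcal/mol between the lowest and the highest value of the barrier in electronic energy above the separated molecules at ωB97M-V/def2-TZVP//B3LYP-D3(BJ)/def2-SVP in the gas phase in the series.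

One question is left, on the closed rings themselves: what reaction energy does each path come to? Here, in rising order of the reaction energy in electronic energy between the separate, relaxed molecules of the two sides at ωB97M-V/def2-TZVP//B3LYP-D3(BJ)/def2-SVP in the gas phase: the exo substituted carbon at oxygen path, -37.7 kcal/mol; the endo substituted carbon at oxygen path, -36.6 kcal/mol, and the exo substituted carbon at carbon path, -35.9 kcal/mol, about the same; the endo substituted carbon at carbon path, -33.5 kcal/mol.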